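`C[Si](C)(C)[CH:7]=[N+:5]=[N-:3].C[C:9]1=[CH:2]C1`

Look with me at the ring of five atoms in which everything happens: C7, N5, N3, C9 and C2. Three of them come from one partner, `C[Si](C)(C)[CH:7]=[N+:5]=[N-:3]`, where C7 carries a hydrogen and the trimethylsilyl group, N5 bears the formal positive charge and N3 the formal negative one. The other two come from `C[C:9]1=[CH:2]C1`, a ring of three carbons with one double bond, in which C9 holds the methyl group and C2 holds a hydrogen. The product is `C[Si](C)(C)[C@H:7]1[N:5]=[N:3][C@@:9]2(C)C[C@@H:2]12`.

What has to change? Read it off the drawings. C7-C2 forms, and N3-C9 forms. C7-N5 drops to a single bond, and C2-C9 drops to a single bond as well. In the product the small carbon ring is still there, now sharing the C2-C9 edge with the new ring that holds both nitrogen atoms.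

That leaves you with questions. Where on the path does the transition state lie? How high is it? Does the path run through one stage or several? How long are the two new bonds at the two ends of the stretch?

You need two conventions for what comes next. On the energies, the level is B3LYP-D3(BJ)/def2-SVP in the gas phase and the energies are given in electronic energy, unless something else is named; a barrier is counted from the complex of the two partners. On the bonds, the bond orders are of Wiberg's kind, in the IAO basis.

Start at the reactant end and keep your eye on the two gaps that the new bonds must bridge, from C7 to C2 and from N3 to C9. 4% into the stretch of the path in which the bonds change, the electronic energy at B3LYP-D3(BJ)/def2-SVP in the gas phase stands at 8.1 kcal/mol above the complex of the two partners; C7-C2 is 2.60 Å long (bond order 0.08), N3-C9 is 2.62 Å long (0.06).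

Now walk on toward the top. Where is it? In the calculation the transition state comes at 31% of the stretch of the path in which the bonds change, and judged by how far the bond changes have come, the transition state is early. How high is it? The path's own top gives a barrier in electronic energy above the complex of the two partners at B3LYP-D3(BJ)/def2-SVP in the gas phase that comes to 14.7 kcal/mol. Taking the same geometries to the second method yields a barrier in electronic energy above the complex of the two partners at ωB97M-V/def2-TZVP//B3LYP-D3(BJ)/def2-SVP in the gas phase that comes to 17.5 kcal/mol.

What about the two new bonds on the way? For the carbon-carbon bond, C7-C2 is half changed at 43% of the stretch of the path in which the bonds change. For the nitrogen-carbon bond, N3-C9 is half changed at 52% of that stretch. And is there a stop anywhere between the two ends? As computed, the path has a single stage.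

Go on to the product end now and look again at the same two pairs of atoms, and at where the energy stands relative to the starting complex. 97% into the stretch of the path in which the bonds change, the electronic energy at B3LYP-D3(BJ)/def2-SVP in the gas phase stands at 36.9 kcal/mol below the complex of the two partners; C7-C2 is 1.56 Å long (bond order 0.98), N3-C9 is 1.63 Å long (0.90).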